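How far along its path does the saddle point of this step lie, and where does that place the step among the others of its class?

The groups can be read straight off the reaction as drawn, `COC[C@@H]1C[C@@H:6]2[CH:4]=[C:2](C(=O)OC)[C@H:8]1[O:3][C:1]2=O>>COC[C@@H]1C[CH:6]=[CH:4][C:2](C(=O)OC)=[CH:8]1.O=[C:1]=[O:3]`. C2 carries the methyl ester group and is joined by a carbon-carbon double bond to C4, which carries one hydrogen. C8 is the other neighbour of C2: it carries one hydrogen and the oxygen O3, and it is joined to the ring carbon that bears the methoxymethyl group. C6 carries one hydrogen and is joined to C4, to the carbonyl carbon C1 and to a ring methylene. That methylene links C6 to the carbon with the methoxymethyl group. C1 holds a doubly bonded oxygen and a single bond to O3, so C1 and O3 make up a lactone bridge from C6 to C8. The reactant is thus a bridged lactone built on a six-membered carbocycle. Of the two products, `COC[C@H]1C=C(C(=O)OC)C=CC1` is a cyclohexadiene that keeps the ester group and the methoxymethyl group, and `O=C=O` is carbon dioxide.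

As drawn, from left to right, this step is a retro-Diels-Alder loss of carbon dioxide from the bicyclic adduct of a 2-pyrone and an alkene.

The account of the step starts from the bonds that tie the bridge to the carbocycle. Two bonds break: C6-C1 and C8-O3. No new bond joins atoms that were apart in the reactant. Once both are gone, the bridge leaves as one small molecule made of C1, O3 and the carbonyl oxygen, and in it O3-C1 rises to a double bond. In the carbocycle, C6-C4 rises to a double bond, C2-C8 rises to a double bond, and C4-C2 drops to a single bond. The ester group stays on C2, which is now an inner carbon of the diene chain running through C6, C4, C2 and C8. The methoxymethyl group stays on its saturated carbon, now next to C8, and the ring methylene stays next to C6.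

At B3LYP-D3(BJ)/def2-SVP in the gas phase: electronic energies, counted from the minimum at the reactant end of the path; a bond's progress is the share made of its change in Wiberg bond order between the path's two ends. The step has a barrier of 32.5 kcal/mol and a reaction energy of -7.9 kcal/mol. At the saddle point C6-C1 measures 1.83 Å (bond order 0.55) and C8-O3 measures 2.14 Å (bond order 0.28). The 246 steps of its class, computed alike, have a median of 54% for how far the two breaking bonds have come at the saddle point, and eight of ten lie between 53% and 55%; here it is 55% on the mean: this step lies at the upper edge of that span, within a point of its end. Of these steps the half with a reaction energy of -9.5 kcal/mol or under has its saddle points at a median of 54%, the other half at 54%: within a point of each other: in this class the two halves do not part; this step is of the less downhill half. Three classes computed alike, in the order of their median reaction energies, each with that median and with the median of how far the bonds have come at its saddle points: a gas-phase insertion of a singlet carbene into the O-H bond of a single alcohol molecule, 86 steps: -65.5 kcal/mol, 48%; this step's class, 246 steps: -9.5 kcal/mol, 54%; a loss of dinitrogen from a diazirine to a carbene, 59 steps: +3.0 kcal/mol, 39%. Of every 100 steps of this step's class 0 have the bond in C6-C1's place further along at the saddle point, 100 the one in C8-O3's place, and in 0 the two are level or no call can be made; in this step C8-O3 is the further along. Eight of ten or more of the steps of this step's class keep within one point of its median; allow for as much on a next step of the class. At the more reliable ωB97M-V/def2-TZVP the median reaction energy for the loss of dinitrogen from a diazirine to a carbene would be about -2 kcal/mol in place of +3.0 kcal/mol, so over half of the steps counted for it are downhill, not uphill.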